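`COc1ccc([N@@+:1](C)([CH2:5][C:9]#[CH:6])[O-:4])cc1`

Note to self on this pair: start from what stays put. In both reactions N1 carries a positive formal charge and bears a methyl group, the negatively charged O4 and a chain C5, C9, C6 that ends in a triple bond. The reaction, drawn for the 4-methoxyphenyl member: `COc1ccc([N@@+:1](C)([CH2:5][C:9]#[CH:6])[O-:4])cc1>>COc1ccc([N:1](C)[O:4][CH:6]=[C:9]=[CH2:5])cc1`. C6-O4 forms and C5-N1 breaks in the same step. N1 ends neutral and stays bonded to O4, and C5, C9 and C6 end up joined by two double bonds, with O4 on C6. All of that is common to both reactions.

The partner reactant is `[CH:6]#[C:9][CH2:5][N@@+:1](C)([O-:4])c1ccco1`. One thing differs: the group on N1, 4-methoxyphenyl in one reaction and 2-furyl in the other. The 2-furyl group is a five-membered ring with one oxygen in it. The 4-methoxyphenyl group is a six-membered carbon ring carrying a methoxy group. Either way the group sits directly on N1, an atom that loses a bond in this step.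

Open questions. What does the swap do to the barrier? How far has C5-N1 come at each transition state, compared with C6-O4? Do the charges on the reacting atoms differ? Where does each step end?

The setting, unless another is named: electronic energy, ωB97M-V/def2-TZVP//B3LYP-D3(BJ)/def2-SVP, the gas phase; a barrier is measured from the reactant at its lowest located minimum. On the barrier itself, from the 2-furyl member to the 4-methoxyphenyl member the barrier in electronic energy above the reactant at its lowest located minimum at ωB97M-V/def2-TZVP//B3LYP-D3(BJ)/def2-SVP in the gas phase goes up by 2.4 kcal/mol, from 21.1 kcal/mol to 23.5 kcal/mol.

Now the two transition states, one member beside the other. Bond orders are Wiberg bond orders in the IAO basis and charges are IAO charges, at B3LYP-D3(BJ)/def2-SVP. The transition state is early in both members. The changed group stands on N1. The bond to ask about is C5-N1, then C6-O4 at the other end of the chain. How do those two compare? At the transition state of the 2-furyl member, C5-N1 is further along than C6-O4. Likewise, at the transition state of the 4-methoxyphenyl member, C5-N1 is further along than C6-O4.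

What about the reacting atoms and the evenness of the bond changes? The two members are about the same in the mean share of their change in bond order that the two forming and breaking bonds have made, the charge on C6, the charge on C5, the charge on N1, the charge on O4 and the synchronicity, all at the transition state.

Then the end of the path, with the products `C=C=CON(C)c1ccc(OC)cc1` and `C=C=CON(C)c1ccco1`. In the calculation, the reaction energy in electronic energy between the reactant and the product, each at its lowest located minimum at ωB97M-V/def2-TZVP//B3LYP-D3(BJ)/def2-SVP in the gas phase for the 4-methoxyphenyl member, -16.5 kcal/mol, is higher than that for the 2-furyl member, -20.2 kcal/mol.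

Lastly, at the level of the geometries, the barrier in electronic energy above the reactant at its lowest located minimum at B3LYP-D3(BJ)/def2-SVP in the gas phase for the 4-methoxyphenyl member, 13.1 kcal/mol, is higher than that for the 2-furyl member, 10.8 kcal/mol.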